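I take the drawing as my starting point: `CC[CH2:2][C:6]1([Se@@:1](C)=[O:8])CCC1>>CC[CH:2]=[C:6]1CCC1.C[Se:1][OH:8]`. The step drawn here, read from left to right, is a selenoxide syn elimination.

The forecaster thought of one cyclic event in which O8 would take H2 from C2 as selenium left C6.

I read the atoms off the drawing and commit to them. C6 is bonded to Se1, to C2 and to two ring carbons. Se1 bears O8 and a methyl group. C2 bears H2, a second hydrogen and an ethyl group. The reactant holds a four-membered carbon ring. H2-O8 forms. H2-C2 breaks. C6-Se1 breaks. C2-C6 rises to a double bond. Se1-O8 drops to a single bond. The right side has two molecules. One keeps the ring and the ethyl group. The other keeps selenium, its methyl group, O8 and H2.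

Now the height of the climb. The forecaster reasoned that several features should ease the step. It judged the C6-Se1 bond weak at a fully substituted ring carbon, and it expected that bond to cleave readily. It expected the new double bond to be well stabilised by its alkyl groups. It thought that a hydrogen on a secondary carbon should be easier to remove than one on a primary carbon. It judged O8 strongly basic and well positioned to reach H2. The forecaster concluded that these features would bring the barrier down, and it guessed a single figure from there.

Two lengths come next. The forecaster expected C6-Se1 to be appreciably stretched at the saddle point because it judged that bond weak. It pictured H2 roughly midway in transfer, and it guessed a length for H2-O8 to go with that.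

Then the look of the transition state. The forecaster reasoned that a strongly exothermic step should pull the transition state toward the reactant. It reasoned that the hydrogen transfer would still be well advanced, and it concluded that the transition state would be central overall.

Now I turn to the calculation, one question at a time. The saddle point has a single imaginary frequency of 818i cm-1. What moves in that mode? Of the stretching of the three forming and breaking bonds in the imaginary mode, H2-O8 makes up 57%. Of the stretching of the three forming and breaking bonds in the imaginary mode, H2-C2 makes up 42%. Of the stretching of the three forming and breaking bonds in the imaginary mode, C6-Se1 makes up 1%.

Next the bond to selenium. I start with a C6-Se1 distance of 2.03 Å at the reactant end of the path. Then I move to a C6-Se1 distance of 2.58 Å at the transition state. The forecast of 2.35 Å for C6-Se1 turned out 0.23 Å too short.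

Now the hydrogen. Its bond to carbon opens with an H2-C2 distance of 1.10 Å at the reactant end of the path. The saddle point has an H2-C2 distance of 1.28 Å at the transition state. The bond being made ends the path with an H2-O8 distance of 0.98 Å at the product end of the path. The optimised saddle point has an H2-O8 distance of 1.34 Å at the transition state. The forecast of 1.35 Å for H2-O8 turned out 0.01 Å too long, which counts as a hit.

I need one more measure. By bond order is meant the Wiberg bond order in the IAO basis, by charge the IAO charge, at B3LYP-D3(BJ)/def2-SVP. The bond order of H2-C2 at the transition state, 0.53, is larger than that of C6-Se1, 0.38. Beside those I set H2-O8 with a bond order of 0.36 at the transition state and C2-C6 with a bond order of 1.30.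

Now the way covered, bond by bond. H2-O8 has covered 43% of the way to its product bond order. H2-C2 has covered 45% of the way to its product bond order. C6-Se1 has covered 52% of the way to its product bond order. At the transition state, H2-C2 and H2-O8 are about equally far along. I also note a synchronicity of 0.95 at the transition state. On average the three forming and breaking bonds stand at 47% of their change in bond order at the transition state. As for the overall shape of the saddle point, the blind forecast that the transition state would be central holds: the saddle point is central.

The charges come next. I pair each atom with itself, from the reactant end to the saddle point. Selenium shows 1.06 e on Se1 at the reactant end of the path and 0.66 e on Se1 at the transition state. Oxygen shows -0.87 e on O8 at the reactant end of the path and -0.73 e on O8 at the transition state. The migrating hydrogen shows 0.11 e on H2 at the reactant end of the path and 0.22 e on H2 at the transition state. The ring carbon shows -0.10 e on C6 at the reactant end of the path and 0.05 e on C6 at the transition state. The chain carbon shows -0.23 e on C2 at the reactant end of the path and -0.28 e on C2 at the transition state.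

Last question: how high is the climb? Here the level is ωB97M-V/def2-TZVP//B3LYP-D3(BJ)/def2-SVP in the gas phase, energies are told in electronic energy and a barrier is measured from the reactant at its lowest located minimum, save where something else is named. I try the surroundings now. Going from the gas phase to a conductor-like polarizable continuum model of acetonitrile at B3LYP-D3(BJ)/def2-SVP, in electronic energy, raises the barrier, counted from the reactant at its lowest located minimum, by 2.6 kcal/mol. Going from the gas phase to a conductor-like polarizable continuum model of toluene at B3LYP-D3(BJ)/def2-SVP, in electronic energy, raises the barrier, counted from the reactant at its lowest located minimum, by 1.4 kcal/mol. I turn to the method. Keeping the structures of the saddle point and of the minima on both sides as B3LYP-D3(BJ)/def2-SVP gave them, the barrier in electronic energy above the reactant at its lowest located minimum in the gas phase is 20.5 kcal/mol at B3LYP-D3(BJ)/def2-SVP, 22.6 kcal/mol at B3LYP-D3(BJ)/6-31G(d), 23.0 kcal/mol at B3LYP-D3(BJ)/def2-TZVP, 22.5 kcal/mol at PBE0-D3(BJ)/def2-SVP and 28.6 kcal/mol at ωB97M-V/def2-TZVP. The blind forecast of 17.0 kcal/mol for the barrier in electronic energy above the reactant at its lowest located minimum at ωB97M-V/def2-TZVP//B3LYP-D3(BJ)/def2-SVP in the gas phase turned out 11.6 kcal/mol too low.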